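Notes to self on the apparent fork from `C[C:3](=[C:1](N)N)/[CH:8]=[CH:7]\O`. Both paths start from this same structure, and both change the same four bonds. What differs is only how the product is written: path 1 ends at `C[C:3]1=[CH:8][CH:7](O)[C:1]1(N)N`, with the carbinol carbon C7 left without a stereo mark, and path 2 ends at `C[C:3]1=[CH:8][C@@H:7](O)[C:1]1(N)N`, where C7 carries a defined configuration. The paths are one and the same reaction, which gives both enantiomers, and any gap between their numbers comes only from the shapes of the structures computed, not from the hand or stereo mark drawn. The labelled reaction for path 1 is `C[C:3](=[C:1](N)N)/[CH:8]=[CH:7]\O>>C[C:3]1=[CH:8][CH:7](O)[C:1]1(N)N`.

Reading the starting structure: C1 carries the two amino groups and is double-bonded to C3. C3 carries the methyl group and is joined to C8 by a single bond. C8 is double-bonded to C7, and C7 carries the hydroxyl group. That is a chain of four carbons, C1, C3, C8, C7, with a double bond at each end.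

Reading the product: C1-C7 forms, so a ring of four atoms closes. C1-C3 drops to a single bond. C3-C8 rises to a double bond. C7-C8 drops to a single bond. The amino groups, the methyl group and the hydroxyl group stay on the carbons where they were. In each path the reacting atoms at the transition state form a ring of four atoms.

Questions to carry through. How high is the climb on each path? Where along the path does each transition state sit? Do the computed paths differ anywhere in the bonding or the charges at the transition state? And can one path be named over the other?

Bonding comes before energies, and one convention is needed: charges are IAO charges and bond orders are Wiberg bond orders in the IAO basis, at B3LYP-D3(BJ)/def2-SVP. On the place of the saddle point, the calculation gives that the transition state is central in both paths. Setting the two saddle points side by side, the calculation finds that the two paths are about the same in the share of its change in bond order that C1-C7 has made, the charge on C1 and the charge on C7, all at the transition state.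

Now the energies, with the convention stated once: barriers are counted from the minimum at the reactant end of the path; unless something else is named they are given in electronic energy, in the gas phase, at ωB97M-V/def2-TZVP//B3LYP-D3(BJ)/def2-SVP. For the climb, the calculation gives that the barrier in electronic energy above the minimum at the reactant end of the path at ωB97M-V/def2-TZVP//B3LYP-D3(BJ)/def2-SVP in the gas phase on path 1, 54.9 kcal/mol, and that on path 2, 54.9 kcal/mol, are about the same. For the energy of the ring against the open chain, it gives that the reaction energy in electronic energy between the minima at the two ends of the path at ωB97M-V/def2-TZVP//B3LYP-D3(BJ)/def2-SVP in the gas phase on path 1, 14.2 kcal/mol, and that on path 2, 14.2 kcal/mol, are about the same.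

How does the climb look at the geometry's own level? Path 1 shows a barrier of 53.5 kcal/mol in electronic energy above the minimum at the reactant end of the path at B3LYP-D3(BJ)/def2-SVP in the gas phase on path 1. Path 2 shows a barrier of 53.5 kcal/mol in electronic energy above the minimum at the reactant end of the path at B3LYP-D3(BJ)/def2-SVP in the gas phase on path 2.

A caution for later use: only three quarters of the levels tried name the same winner. The gap that comes next names its own level in full, and the verdict behind it belongs to that level.

On the gap itself, the calculation gives that the barrier in electronic energy above the minimum at the reactant end of the path at ωB97M-V/def2-TZVP//B3LYP-D3(BJ)/def2-SVP in the gas phase of path 2 and that of path 1 lie 0.0 kcal/mol apart, which counts as about the same. Verdict to remember: path 1 and path 2 are the same reaction, and their computed barriers lie too close to name a winner.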